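Start with what the forecaster could see: the structures, the bonds that change, the level and the medium. It could see no number from the calculation. Here is the step as drawn: `Br/[CH:8]=[CH:9]/[CH:1]=[CH2:7].CN(C)C(=O)C[CH:4]=[O:2]>>CN(C)C(=O)C[C@@H:4]1[CH2:7][CH:1]=[CH:9][C@H:8](Br)[O:2]1`. As drawn, from left to right, this step is a hetero-Diels-Alder reaction of a diene with a heterodienophile. Partner A is `[CH2:7]=[CH:1]/[CH:9]=[CH:8]/Br`, which bears C1, C7, C8 and C9, and partner B is `CN(C)C(=O)C[CH:4]=[O:2]`, which bears O2 and C4.

Read the drawing with me. C7 is the terminal methylene carbon of the diene, and C4 is the carbonyl carbon of the aldehyde; these two join. At the other end of the diene, C8 carries the bromine, and it joins the carbonyl oxygen O2. So two bonds form, C7-C4 and C8-O2, and a six-membered ring closes. Inside that ring C1-C9 rises to a double bond, while C7-C1 and C9-C8 drop to single bonds. The carbonyl bond C4-O2 drops to a single bond as well. C4 keeps its side chain, a methylene group that leads on to the dimethylamide group.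

What would you make of all this with no computer at hand? The forecaster reasoned that a carbonyl would be a mediocre partner for a diene. It thought the neighbouring amide carbonyl would make C4 somewhat more electrophilic. The forecaster judged that the bromine would leave the diene neither strongly enriched nor strongly depleted. The forecaster inferred a figure for the barrier from these points, with no catalyst to help.

And the geometry? The forecaster reasoned that nucleophilic C7 would attack electrophilic C4 first. It expected C7-C4 to be the shorter of the two forming bonds at the saddle point. C8-O2 should lag, and the forecaster thought the oxygen would be a weak partner at this stage. The forecaster pictured the ring as partly formed and the carbonyl as only beginning to pyramidalize. The forecaster concluded that the transition state would be central.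

Now for the calculation, and first the height of the climb. Energies are given in electronic energy at ωB97M-V/def2-TZVP//B3LYP-D3(BJ)/def2-SVP in the gas phase and a barrier is counted from the separated molecules, unless something else is named. What goes into that climb? Splitting it into the bending of each partner and the contact between them, the 25.1 kcal/mol of electronic energy to distort partner A, the 15.5 kcal/mol of electronic energy to distort partner B and the electronic interaction energy of -21.8 kcal/mol between them add up to the barrier of 18.8 kcal/mol in electronic energy above the separated molecules at B3LYP-D3(BJ)/def2-SVP in the gas phase. The second figure for the climb is a 23.9 kcal/mol barrier above the separated molecules, in electronic energy at ωB97M-V/def2-TZVP//B3LYP-D3(BJ)/def2-SVP in the gas phase. The blind forecast of 24.0 kcal/mol for the barrier in electronic energy above the separated molecules at ωB97M-V/def2-TZVP//B3LYP-D3(BJ)/def2-SVP in the gas phase turned out 0.1 kcal/mol too high, which counts as a hit. Over the whole step, the calculation arrives at a reaction energy that comes to -33.5 kcal/mol between the separate, relaxed molecules of the two sides, in electronic energy at ωB97M-V/def2-TZVP//B3LYP-D3(BJ)/def2-SVP in the gas phase.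

Turn now to the saddle point itself, which has a single imaginary frequency of 584i cm-1. What moves in that mode? C7-C4 makes up 77% of the stretching of the two forming bonds in the imaginary mode, and C8-O2 makes up 23% of the stretching of the two forming bonds in the imaginary mode. Look next at the distances, beginning with the carbon-carbon bond. The optimised structure has C7-C4 measuring 1.96 Å at the transition state. The forecast of 2.05 Å for C7-C4 turned out 0.09 Å too long, which counts as a hit. The carbon-oxygen bond comes next, with C8-O2 measuring 2.11 Å. The forecast of 2.45 Å for C8-O2 turned out 0.34 Å too long. For comparison, the path closes with C7-C4 measuring 1.53 Å at the product end of the path and C8-O2 measuring 1.35 Å.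

Lengths are one measure, and you can also ask about electrons. By bond order is meant the Wiberg bond order in the IAO basis, by charge the IAO charge, at B3LYP-D3(BJ)/def2-SVP. On that count, the bond order of C7-C4 at the transition state, 0.51, is larger than that of C8-O2, 0.31. And the bonds of the diene? You find a bond order of 1.42 for C1-C9 at the transition state, a bond order of 1.37 for C7-C1 and a bond order of 1.46 for C9-C8. The carbonyl bond has a bond order of 1.41 for C4-O2. Between the partners, partner A has given up 0.22 e of charge at the transition state. How far has each new bond come? C7-C4 has made 51% of its change in bond order at the transition state, and C8-O2 has made 27% of its change in bond order. On average the two forming bonds stand at 39% of their change in bond order. On the look of the saddle point as a whole, the blind forecast that the transition state would be central does not hold: this is an early transition state.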